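As drawn, each reacting atom of this pair carries one substituent. In the three-nitrogen chain `C/[N:5]=[N+:3](\C)[N-:6]C(=O)C(F)(F)F`, a methyl group sits on N5, a second methyl group sits on the central N3, and a trifluoroacetyl group sits on N6, attached through its carbonyl carbon. N3 bears the positive formal charge and N6 the negative one; N5 is joined to N3 by a double bond, and N3 is joined to N6 by a single bond. The partner, `C[C:1]#[C:7]C(F)(F)F`, is a four-carbon chain with a triple bond between C1 and C7. C1 bears a methyl group and C7 a trifluoromethyl group. The two ends of each molecule therefore differ in their substituents.

In the step as written, the two end nitrogens of the chain add across the triple bond. The new bond N5-C1 forms between the methyl-bearing nitrogen and the methyl-bearing carbon, and the new bond N6-C7 forms between the trifluoroacetyl-bearing nitrogen and the carbon with the trifluoromethyl group. In the same step, N5-N3 drops to a single bond and C1-C7 drops to a double bond. The drawn structures mark no bond as broken. At the transition state, N5, N3, N6, C7 and C1 make up a ring of five atoms.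

The product, `C[N:5]1[N:3](C)[N:6](C(=O)C(F)(F)F)[C:7](C(F)(F)F)=[C:1]1C`, is an uncharged five-membered ring of three adjacent nitrogens and two carbons, running N5, N3, N6, C7, C1 and back to N5. Every substituent stays on the atom that carried it: methyl groups on N5, N3 and C1, the trifluoroacetyl group on N6, and the trifluoromethyl group on C7. The methyl groups on N5 and C1 now stand on neighbouring ring atoms, as do the trifluoroacetyl group on N6 and the trifluoromethyl group on C7. The ring's one double bond lies between C1 and C7.

As drawn, this reaction is a 1,3-dipolar cycloaddition of an azimine to an alkyne; a card of that class is counted over 36 such reactions that we have computed ourselves, each with a path that joins its two ends; all of them pair an azimine with an internal alkyne or ethyne. At ωB97M-V/def2-TZVP//B3LYP-D3(BJ)/def2-SVP in the gas phase, all energies are electronic; a barrier counts from the separated molecules. On the card the middle eight tenths of the barriers run from 8.0 kcal/mol to 21.5 kcal/mol, around a median of 13.7 kcal/mol. How far such an estimate carries, the members show: left out in turn and given the median of the others, they are missed by 3.5 kcal/mol on the mean; for 53% of them the estimate lies within two kcal/mol. Made without this reaction, the estimate is 13.8 kcal/mol. Calculated, the barrier is 13.0 kcal/mol. Among the card's barriers this one lies inside the span that holds eight of ten. At 0.8 kcal/mol too high, the estimate's miss is smaller than the card's mean error of 3.5 kcal/mol. At the saddle point, for N5-C1 eight of ten of the card's reactions have 2.08 Å to 2.20 Å, the card estimates 2.15 Å, and the calculation gives 2.19 Å; for N6-C7 eight of ten of the card's reactions have 2.12 Å to 2.22 Å, the card estimates 2.19 Å, and the calculation gives 2.12 Å. By how far its bonds have changed, this is an early transition state.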